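Trifluoromethyl member: `FC(F)(F)C(F)(F)[CH:2]=[CH2:1].FC(F)(F)[C:7](=[O:5])[O:9][OH:8]>>FC(F)(F)C(F)(F)[C@@H:2]1[CH2:1][O:8]1.FC(F)(F)[C:7]([OH:5])=[O:9]`. Methyl member: `FC(F)(F)C(F)(F)[CH:2]=[CH2:1].C[C:7](=[O:5])[O:9][OH:8]>>FC(F)(F)C(F)(F)[C@@H:2]1[CH2:1][O:8]1.C[C:7]([OH:5])=[O:9]`. Taken from left to right as drawn, the one reaction is an epoxidation of an alkene by a peracid (the Prilezhaev reaction) and so is the other.

The two reactions differ in the group on C7 alone: a trifluoromethyl group in the trifluoromethyl member, a methyl group in the methyl member. On the left-hand side of each stand two molecules. One is an alkene with a methylene end, C1, doubly bonded to C2, and C2 bears a pentafluoroethyl group. The other is a peracid: C7 is doubly bonded to O5 and singly bonded to O9, and the chain continues from O9 through O8 to H8. The right-hand side of each also holds two molecules. One is an epoxide, a three-membered ring that carries the pentafluoroethyl group. The other is a carboxylic acid: C7 is doubly bonded to O9 and singly bonded to O5, which now bears the former H8. Three bonds are new on the right-hand side: C1-O8 and C2-O8, which close the ring, and H8-O5. Two are gone: O8-H8 and O8-O9. C1-C2 drops to a single bond, C7-O5 drops to a single bond, and O9-C7 rises to a double bond. The changed group is bonded directly to C7 on both sides, and C7 is itself an atom whose bonds change. On the left-hand side O8 lies in the same molecule as the group, beyond O9. On the right-hand side O8 belongs to the ring, the group stands in the acid, a separate molecule, and one and the same epoxide appears in both members.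

Both reaction energies are defined alike: the difference between the separate, relaxed molecules of the two sides, with the left-hand side subtracted; at neither level is a structure relaxed again: reactants and products stand as optimised at B3LYP-D3(BJ)/def2-SVP; gas phase and electronic energy are common to the four reaction energies; two reaction energies within 1.0 kcal/mol of each other are too close to call; otherwise the more negative one is named as the lower. At B3LYP/def2-SVP, -49.9 kcal/mol is computed as the reaction energy of the trifluoromethyl member, -46.3 kcal/mol as that of the methyl member; the two differ by 3.6 kcal/mol, with the trifluoromethyl member the lower. For the reaction energy at B3LYP-D3(BJ)/def2-SVP the calculation returns -49.8 kcal/mol for the trifluoromethyl member and -46.2 kcal/mol for the methyl member; the difference comes to 3.6 kcal/mol, and the lower value belongs to the trifluoromethyl member. Subtracting the trifluoromethyl member's reaction energy from the methyl member's gives the energy of a formal exchange: the methyl member's reaction forwards, the trifluoromethyl member's backwards. From B3LYP/def2-SVP to B3LYP-D3(BJ)/def2-SVP, +0.1 kcal/mol is the shift of the trifluoromethyl member's reaction energy and +0.1 kcal/mol that of the methyl member's: the difference stays at +3.6 kcal/mol, the same to the tenth. For this class the count runs over 570 pairs, which draw on 412 reactions: signs aside, the median is 0.1 kcal/mol for a reaction energy's shift and 0.1 kcal/mol for a difference's change, and 0.2 kcal/mol bounds the change in eight pairs out of ten; a lower member is named at B3LYP/def2-SVP in 315 pairs; at B3LYP-D3(BJ)/def2-SVP that member stays lower in 309, gives way in none, and the call is too close in 6; this pair is part of that count. In the case of one more pair from this class, the difference at B3LYP/def2-SVP serves as the estimate at B3LYP-D3(BJ)/def2-SVP, to within 0.2 kcal/mol eight times out of ten; in 309 of the 315 ranked pairs the lower member stays the same; here the difference is no steadier than a single reaction energy, whose median shift is 0.1 kcal/mol against 0.1 kcal/mol; agreement between the two settings is counted; the accuracy of either level is a separate matter. The rule holds exactly here: the difference is the same to the tenth at both settings; and the trifluoromethyl member keeps the lower reaction energy from B3LYP/def2-SVP to B3LYP-D3(BJ)/def2-SVP.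

How often such an estimate holds was counted on some computed cases of the class; for further cases it may hold less often.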